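When the six-membered lactone `C[C@@H:1]1[C:6](=O)[O:7][CH2:4][CH:3]=[C:9]1C(F)(F)F`, or its mirror form `C[C@H:1]1[C:6](=O)[O:7][CH2:4][CH:3]=[C:9]1C(F)(F)F`, expels carbon dioxide, which geometry of the new double bond between C1 and C9 comes with the smaller barrier, E or Z?

The labelled structure `C[C@@H:1]1[C:6](=O)[O:7][CH2:4][CH:3]=[C:9]1C(F)(F)F` shows the ring in order: C1, C6, O7, C4, C3, C9 and back to C1. C1 bears the methyl group and is the one stereocentre as drawn. C6 is the carbonyl carbon, O7 is the ring oxygen and C4 is a methylene carbon. C9 carries the trifluoromethyl group and is double-bonded to C3. The form `C[C@H:1]1[C:6](=O)[O:7][CH2:4][CH:3]=[C:9]1C(F)(F)F` has the same connections, with the opposite sense at C1.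

Two bonds must break, C1-C6 and C4-O7. C6 leaves with O7 and its carbonyl oxygen as carbon dioxide, and O7-C6 rises to a double bond. The four carbons left behind, C1, C9, C3 and C4, open into a chain. In that chain C1-C9 and C3-C4 each rise to a double bond, while C9-C3 drops to a single bond. All of this belongs to the same step, and C1 ends up as an alkene carbon.

The list of changing bonds is the same for both paths, and the fork lies in the alkene that results. One path is `C[C@@H:1]1[C:6](=O)[O:7][CH2:4][CH:3]=[C:9]1C(F)(F)F>>C/[CH:1]=[C:9](/C(F)(F)F)[CH:3]=[CH2:4].O=[C:6]=[O:7]`, which gives the E-alkene `C=C/C(=C\C)C(F)(F)F`. The other is `C[C@H:1]1[C:6](=O)[O:7][CH2:4][CH:3]=[C:9]1C(F)(F)F>>C/[CH:1]=[C:9](\C(F)(F)F)[CH:3]=[CH2:4].O=[C:6]=[O:7]`, which gives the Z-alkene `[CH2:4]=[CH:3]/[C:9](=[CH:1]/C)C(F)(F)F`. The two paths are drawn from mirror images of the lactone, but either enantiomer can take either path. Across the C1-C9 double bond, the methyl group and the trifluoromethyl group stand on opposite sides in the E-alkene and on the same side in the Z-alkene. Three questions are open. How far has each breaking bond come at each saddle point? Is the bond in the lead the same one on both paths? How high is each barrier?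

By bond order is meant the Wiberg bond order in the IAO basis, at B3LYP-D3(BJ)/def2-SVP. The E-alkene path has its saddle point with C1-C6 at 1.82 Å and C4-O7 at 2.17 Å at the E-alkene transition state. As for the progress of these two bonds, at the E-alkene transition state, C1-C6 is less advanced than C4-O7. The Z-alkene path has its saddle point with C1-C6 at 1.86 Å and C4-O7 at 2.10 Å at the Z-alkene transition state. Here the same question has this answer: at the Z-alkene transition state, C4-O7 is further along than C1-C6. For the position of the saddle points along the paths, the transition state is central in both paths.

How high do these two saddle points stand above the lactone? The level is ωB97M-V/def2-TZVP//B3LYP-D3(BJ)/def2-SVP in the gas phase and the energies are given in electronic energy, unless something else is named; a barrier is counted from the reactant at its lowest located minimum. In the calculation, going from the Z-alkene path to the E-alkene path raises the barrier in electronic energy above the reactant at its lowest located minimum at ωB97M-V/def2-TZVP//B3LYP-D3(BJ)/def2-SVP in the gas phase by 5.8 kcal/mol, from 48.3 kcal/mol to 54.1 kcal/mol. On these barriers, the Z-alkene path is favoured over the E-alkene path, of the paths computed. With the method used for the geometries, the barrier in electronic energy above the reactant at its lowest located minimum at B3LYP-D3(BJ)/def2-SVP in the gas phase on the E-alkene path, 47.8 kcal/mol, is higher than that on the Z-alkene path, 42.1 kcal/mol. Turning from the saddle points to the products, the reaction energy in electronic energy between the separate, relaxed molecules of the two sides at ωB97M-V/def2-TZVP//B3LYP-D3(BJ)/def2-SVP in the gas phase on the Z-alkene path, 3.4 kcal/mol, is higher than that on the E-alkene path, 1.2 kcal/mol.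

What separates the two saddle points in structure? The bond between the ring carbon and the carbonyl carbon comes first to the eye: C1-C6 at the E-alkene transition state, 1.82 Å, is shorter than that bond at the Z-alkene transition state, 1.86 Å. The carbon-oxygen bond in the ring is the other one that breaks, and for this bond C4-O7 at the Z-alkene transition state, 2.10 Å, is shorter than that bond at the E-alkene transition state, 2.17 Å. On the progress of the two bonds, the two paths are about the same in the share of its change in bond order that C1-C6 has made and the share of its change in bond order that C4-O7 has made, all at the transition state. Does the C4-O7 distance at the transition state go along with the barrier?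

In this pair the lower barrier in electronic energy above the reactant at its lowest located minimum at ωB97M-V/def2-TZVP//B3LYP-D3(BJ)/def2-SVP in the gas phase goes with the shorter C4-O7 distance at the transition state.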